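`O=[C:6]1[CH:7]=[CH:5][C@H:3]1c1cccnc1>>O=[C:6]=[CH:7]/[CH:5]=[CH:3]/c1cccnc1`

`O=[C:6]1[CH:7]=[CH:5][C@@H:3]1Oc1ccccc1>>O=[C:6]=[CH:7]/[CH:5]=[CH:3]/Oc1ccccc1`

Taken from left to right as drawn, the one reaction is an electrocyclic ring opening of a cyclobutenone to a vinylketene and so is the other.

The single change between the two drawings is the group on C3: the 3-pyridyl member carries a pyridine ring joined through one of its carbons, and the phenoxy member carries an oxygen that links C3 to a benzene ring. On the left-hand side of each reaction stands a four-membered ring holding a ketone carbon and one ring double bond. On the right-hand side stands an open chain with the ketene unit at one end and the group at the other. The bond changes are the same in both members. C6-C3 breaks, and the ring is gone. C6-C7 rises to a double bond, so C6 carries two double bonds, one to oxygen and one to C7. C5-C3 rises to a double bond. C7-C5 drops to a single bond. The group sits directly on C3, an atom whose bonds change, on both sides of both reactions. On the left, C3 is the ring atom bonded to C6 and C5. On the right, C3 is the chain carbon double-bonded to C5. In the phenoxy member, oxygen is the atom on C3, and the benzene ring stands one atom away from it.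

Which member has the lower, that is the more negative, reaction energy is said only for differences above 1.0 kcal/mol; both reaction energies are defined alike: the difference between the reactant and the product, each at its lowest located minimum, with the left-hand side subtracted; the same structures, those optimised in the gas phase, are used in both media; the reaction energies compared are electronic ones, from the single level B3LYP-D3(BJ)/def2-SVP. The 3-pyridyl member's reaction energy in the gas phase amounts to -10.8 kcal/mol, the phenoxy member's to -7.2 kcal/mol: a difference of 3.6 kcal/mol, and the 3-pyridyl member lies lower. The reaction energies in a conductor-like polarizable continuum model of toluene are -10.1 kcal/mol (the 3-pyridyl member) and -6.5 kcal/mol (the phenoxy member), so that the 3-pyridyl member lies 3.6 kcal/mol lower. The difference, the phenoxy member's reaction energy less the 3-pyridyl member's, is itself a reaction energy: that of a formal exchange, the phenoxy member's reaction run forwards and the 3-pyridyl member's run backwards. From the gas phase to the conductor-like model of toluene, +0.7 kcal/mol is the shift of the 3-pyridyl member's reaction energy and +0.7 kcal/mol that of the phenoxy member's; the difference is +3.6 kcal/mol both times: unchanged to the tenth. From 256 reactions of this class 275 pairs were formed and counted: a reaction energy shifts by 1.0 kcal/mol in the median, a difference by 0.3 kcal/mol (sizes only); eight in ten differences change by 0.5 kcal/mol at most; ranking is possible in the gas phase for 198 pairs: in the conductor-like model of toluene the ranking comes out the same in 188, opposite in none, too close to call in 10; that count includes this pair. If a further pair from the class is to be judged, estimate the difference in the conductor-like model of toluene by the one in the gas phase; eight times out of ten the two lie within 0.5 kcal/mol; the lower member stays the lower in 188 of 198 pairs that can be ranked; one reaction energy alone shifts by 1.0 kcal/mol in the median, at least double the 0.3 kcal/mol of a difference; the counts compare one setting with the other and give no verdict on the continuum model. The rule holds exactly here: the difference is the same to the tenth at both settings; and the 3-pyridyl member keeps the lower reaction energy from the gas phase to the conductor-like model of toluene.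

How often such an estimate holds was counted on some computed cases of the class; for further cases it may hold less often.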